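On seeing the structures, the forecaster thought of a linear three-atom unit adding across a carbon-carbon double bond. The reaction is `[N-:5]=[N+:9]=[O:2].O=C(OCc1ccccc1)[CH:8]=[CH2:1]>>O=C(OCc1ccccc1)[C@H:8]1[N:5]=[N:9][O:2][CH2:1]1`. As drawn, two bonds form, O2-C1 and N5-C8, and the product holds a ring of five atoms made of C1, C8, N5, N9 and O2. C8 carries the benzyl ester group and C1 is the methylene end. To fix the names, partner A is `[N-:5]=[N+:9]=[O:2]`, which bears O2, N5 and N9, and partner B is `[CH2:1]=[CH:8]C(=O)OCc1ccccc1`, which bears C1 and C8.

The forecaster reasoned that the three-atom unit would have to bend and that the two alkene carbons would have to pyramidalize. It reasoned that the linear molecule should give up its shape only at considerable cost, so the climb was expected to exceed that of commoner three-atom reagents. The forecaster argued that the ester group would draw electron density from the alkene, so the empty orbital of the alkene was expected to be biggest at C1. The forecaster concluded that the bond to C1 should be further along at the saddle point than the bond to C8. The oxygen-carbon contact was therefore expected to be the shorter of the two forming bonds, and the nitrogen-carbon contact was expected to be the longer. The forecaster pictured one bond advanced, the other still long and the three-atom unit only partly bent, so the saddle point was expected to lie midway between the two sides.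

Geometry comes next. The reacting atoms form a ring of five atoms at the saddle point, with the acrylate in its s-cis shape, and the path runs in one stage. The optimised saddle point has O2-C1 at 1.98 Å at the transition state. The forecast of 2.05 Å for O2-C1 was 0.07 Å too long, which counts as a hit. The second new contact appears as N5-C8 at 2.06 Å. For this nitrogen-carbon distance, the forecast of 2.35 Å for N5-C8 was 0.29 Å too long. In the closed ring the calculation finds O2-C1 at 1.44 Å at the product end of the path and N5-C8 at 1.49 Å. The motion across the saddle point belongs to a single imaginary frequency of 463i cm-1. Within that mode, O2-C1 makes up 52% of the stretching of the two forming bonds in the imaginary mode, and N5-C8 makes up 48% of the stretching of the two forming bonds in the imaginary mode.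

The energies need a convention: energies are given in electronic energy at ωB97M-V/def2-TZVP//B3LYP-D3(BJ)/def2-SVP in the gas phase, unless something else is named, and a barrier is counted from the separated molecules. How is the cost shared between the two molecules? At the level of the geometry, the 34.4 kcal/mol of electronic energy to distort partner A, the 8.9 kcal/mol of electronic energy to distort partner B and the electronic interaction energy of -20.2 kcal/mol between them add up to the barrier of 23.1 kcal/mol in electronic energy above the separated molecules at B3LYP-D3(BJ)/def2-SVP in the gas phase. The frontier orbitals of the two molecules are also at hand: the gap from the HOMO of partner B to the LUMO of partner A at B3LYP-D3(BJ)/def2-SVP, 6.5 eV, is smaller than the gap from the HOMO of partner A to the LUMO of partner B at B3LYP-D3(BJ)/def2-SVP, 7.9 eV. How does the height of the saddle point vary from one functional to another? One of the functionals yields a barrier in electronic energy above the separated molecules at PBE0-D3(BJ)/def2-TZVP//B3LYP-D3(BJ)/def2-SVP in the gas phase that comes to 25.4 kcal/mol. Another one yields a barrier in electronic energy above the separated molecules at M06-2X/def2-TZVP//B3LYP-D3(BJ)/def2-SVP in the gas phase that comes to 30.3 kcal/mol. The reference value is a barrier in electronic energy above the separated molecules at ωB97M-V/def2-TZVP//B3LYP-D3(BJ)/def2-SVP in the gas phase that comes to 27.7 kcal/mol. The blind forecast of 28.0 kcal/mol for the barrier in electronic energy above the separated molecules at ωB97M-V/def2-TZVP//B3LYP-D3(BJ)/def2-SVP in the gas phase was 0.3 kcal/mol too high, which counts as a hit. The ring closure as a whole has a reaction energy in electronic energy between the separate, relaxed molecules of the two sides at ωB97M-V/def2-TZVP//B3LYP-D3(BJ)/def2-SVP in the gas phase that comes to -7.7 kcal/mol.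

What remains is how far the electronic change has gone at the saddle point. On the meaning of the terms, the bond orders are of Wiberg's kind, in the IAO basis and the charges are IAO charges, at B3LYP-D3(BJ)/def2-SVP. For the two new bonds, the bond order of O2-C1 at the transition state, 0.40, and that of N5-C8, 0.41, are about the same. The bonds already present in the two molecules show a bond order of 1.38 for O2-N9 at the transition state, a bond order of 1.44 for C1-C8 and a bond order of 2.11 for N5-N9. Between the two molecules, partner A has taken up 0.11 e of charge at the transition state. Measured against the product, the two forming bonds have made 43% of their change in bond order on average at the transition state, and the calculation assigns a synchronicity of 0.99 at the transition state. On the place of the saddle point along the path, the blind forecast that the transition state would be central holds: this is a central transition state.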